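How high is the barrier of this step, and which number should I quote as "the barrier"?

Let us start from the drawing: `CC[C:1](C)=[N+:6]=[N-:5].c1cncc(C[C:4]#[CH:2])c1>>CC[C@@:1]1(C)[N:6]=[N:5][CH:2]=[C:4]1Cc1cccnc1`. C1 carries a methyl and an ethyl group, and it is joined to N6, which leads on to the terminal N5. C4 carries a methylene group linked to a pyridine ring, while C2 is the terminal alkyne carbon with its hydrogen. Two bonds form, C1-C4 and N5-C2, and the product carries a five-membered ring. As drawn, from left to right, this step is a 1,3-dipolar cycloaddition of a diazo compound to an alkyne.

From these structures, the two alkyl groups on C1 should raise the highest occupied orbital of the diazo compound and make it more nucleophilic. They should also cost something as C1 approaches the substituted carbon C4. The forecaster judged the alkyne unactivated and expected only a small orbital gain. Bending the diazo unit from its linear shape should be the main cost. The barrier should sit somewhat above that of the parent reaction. The reaction should run strongly downhill, since pi bonds would be traded for two new bonds. The new ring and the quaternary C1 should take back some of that energy.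

Now for the number itself: what follows is electronic energy at ωB97M-V/def2-TZVP on geometries from B3LYP-D3(BJ)/def2-SVP in the gas phase, with each barrier counted from the separated molecules, wherever nothing else is named. In the calculation, the step faces a barrier of 12.6 kcal/mol in electronic energy above the separated molecules at ωB97M-V/def2-TZVP//B3LYP-D3(BJ)/def2-SVP in the gas phase. As for the climb, the blind forecast of 18.0 kcal/mol for the barrier in electronic energy above the separated molecules at ωB97M-V/def2-TZVP//B3LYP-D3(BJ)/def2-SVP in the gas phase turned out 5.4 kcal/mol too high.

That figure is only one kind of energy. Zero-point energy is the vibrational energy that a molecule keeps even at absolute zero. Including it brings us to a barrier of 13.9 kcal/mol in electronic energy with zero-point energy above the separated molecules at ωB97M-V/def2-TZVP//B3LYP-D3(BJ)/def2-SVP in the gas phase. Enthalpy comes next, at a barrier of 13.3 kcal/mol in enthalpy above the separated molecules at ωB97M-V/def2-TZVP//B3LYP-D3(BJ)/def2-SVP in the gas phase. The free energy shows a barrier of 27.5 kcal/mol in free energy (harmonic, 1 atm) above the separated molecules at ωB97M-V/def2-TZVP//B3LYP-D3(BJ)/def2-SVP in the gas phase. Treating the low modes separately gives a barrier of 28.1 kcal/mol in free energy (low modes after Grimme, 1 atm) above the separated molecules at ωB97M-V/def2-TZVP//B3LYP-D3(BJ)/def2-SVP in the gas phase. The standard state comes at the end of this list. The harmonic treatment then gives a barrier of 25.6 kcal/mol in free energy (harmonic, 1 M) above the separated molecules at ωB97M-V/def2-TZVP//B3LYP-D3(BJ)/def2-SVP in the gas phase, and the Grimme treatment gives a barrier of 26.2 kcal/mol in free energy (low modes after Grimme, 1 M) above the separated molecules at ωB97M-V/def2-TZVP//B3LYP-D3(BJ)/def2-SVP in the gas phase.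

Now keep the geometries and change the level. Set side by side, the barrier in electronic energy above the separated molecules in the gas phase, always with the saddle point and the minima on both sides as optimised at B3LYP-D3(BJ)/def2-SVP, comes to 9.0 kcal/mol at B3LYP-D3(BJ)/def2-SVP, 17.5 kcal/mol at B3LYP/6-31G(d), 8.7 kcal/mol at PBE0-D3(BJ)/def2-SVP, 11.7 kcal/mol at ωB97X-D/def2-SVP and 12.6 kcal/mol at ωB97M-V/def2-TZVP. Each level can also be read against the level of the geometry. To begin with, from B3LYP-D3(BJ)/def2-SVP to B3LYP/6-31G(d)//B3LYP-D3(BJ)/def2-SVP the barrier, counted from the separated molecules, rises by 8.5 kcal/mol; both barriers are in electronic energy in the gas phase. Next, from B3LYP-D3(BJ)/def2-SVP to PBE0-D3(BJ)/def2-SVP//B3LYP-D3(BJ)/def2-SVP the barrier, counted from the separated molecules, moves by 0.3 kcal/mol: the two values count as about the same; both barriers are in electronic energy in the gas phase. Then, from B3LYP-D3(BJ)/def2-SVP to ωB97X-D/def2-SVP//B3LYP-D3(BJ)/def2-SVP the barrier, counted from the separated molecules, rises by 2.7 kcal/mol; both barriers are in electronic energy in the gas phase.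

Solvent enters through continuum models, two for each of two solvents. With the polar choice, the barrier, counted from the separated molecules, rises by 1.8 kcal/mol on the way from the gas phase into a conductor-like polarizable continuum model of acetonitrile, at B3LYP-D3(BJ)/def2-SVP, in electronic energy. The second model says that the barrier, counted from the separated molecules, rises by 2.1 kcal/mol on the way from the gas phase into the SMD (solvation model based on density) continuum model of acetonitrile, at B3LYP-D3(BJ)/def2-SVP, in electronic energy. Turning to the other solvent, the barrier, counted from the separated molecules, moves by 1.0 kcal/mol on the way from the gas phase into a conductor-like polarizable continuum model of toluene, at B3LYP-D3(BJ)/def2-SVP, in electronic energy: the two values count as about the same. Its second model says that the barrier, counted from the separated molecules, rises by 1.8 kcal/mol on the way from the gas phase into the SMD (solvation model based on density) continuum model of toluene, at B3LYP-D3(BJ)/def2-SVP, in electronic energy.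

And where does the step lead? The path has a reaction energy that comes to -53.8 kcal/mol in electronic energy between the minima at the two ends of the path at ωB97M-V/def2-TZVP//B3LYP-D3(BJ)/def2-SVP in the gas phase. The step shows a reaction energy that comes to -48.8 kcal/mol in electronic energy between the minima at the two ends of the path at B3LYP-D3(BJ)/def2-SVP in the gas phase. The two sides show a reaction energy that comes to -61.5 kcal/mol in electronic energy between the separate, relaxed molecules of the two sides at ωB97M-V/def2-TZVP//B3LYP-D3(BJ)/def2-SVP in the gas phase. The blind forecast of -50.0 kcal/mol for the reaction energy in electronic energy between the separate, relaxed molecules of the two sides at ωB97M-V/def2-TZVP//B3LYP-D3(BJ)/def2-SVP in the gas phase turned out 11.5 kcal/mol too high.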